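`Br[C:5]#[N+:3][O-:8].O=C/[CH:6]=[CH:7]/c1ccco1`

Bromine sits on C5, the carbon end of the nitrile oxide `Br[C:5]#[N+:3][O-:8]`. C5 is triple-bonded to N3, and N3, drawn with a plus charge, carries O8, drawn with a minus charge. Its partner is `O=C/[CH:6]=[CH:7]/c1ccco1`, an aldehyde with a carbon-carbon double bond between C6 and C7. The aldehyde group stands on C6. A furan ring stands on C7, joined through the ring carbon next to the furan oxygen. Each of these two alkene carbons carries one hydrogen, and the aldehyde group and the furan ring are drawn trans across C6-C7. The product is drawn as `O=C[C@@H:6]1[C:5](Br)=[N:3][O:8][C@H:7]1c1ccco1`.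

As drawn, from left to right, this step is a 1,3-dipolar cycloaddition of a nitrile oxide to an alkene.

Two bonds form in this step, C5-C6 and O8-C7. The carbon of the nitrile oxide joins the alkene carbon that bears the aldehyde group, and the oxygen of the nitrile oxide joins the alkene carbon that bears the furan ring. As drawn, C5-N3 goes from a triple to a double bond, and C6-C7 drops to a single bond. At the transition state the reacting atoms C5, C6, C7, O8 and N3 form a ring of five atoms, and the aldehyde's carbonyl group is s-trans to the reacting C6-C7 double bond.

The product holds a new five-membered ring, with nitrogen and oxygen side by side and no formal charges. In it C5 bears the bromine, C6 bears the aldehyde group and one hydrogen, and C7 bears the furan ring and one hydrogen. C6 and C7 are both drawn as stereocentres.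

On geometries from B3LYP-D3(BJ)/def2-SVP throughout: electronic energies in the gas phase, with barriers from the separated molecules. From M06-2X/def2-TZVP to ωB97M-V/def2-TZVP this step's barrier goes from 12.6 kcal/mol to 9.3 kcal/mol: by -3.3 kcal/mol. That move has a median of -3.1 kcal/mol in its class (1,453 steps computed alike) and runs from -3.7 kcal/mol to -2.2 kcal/mol in eight of ten: this step lies inside that span. A next step of this class computed alike: its barrier at M06-2X/def2-TZVP plus the class's median, give or take 0.9 kcal/mol, is what to expect at ωB97M-V/def2-TZVP: it held in eight of ten or more of these steps. Held against this step: the sum, 9.5 kcal/mol, lies 0.2 kcal/mol from the barrier at ωB97M-V/def2-TZVP, 9.3 kcal/mol: inside the allowance.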